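Which bonds have to be made and broken in `[NH:3]=[CH2:9].C=[C:1]=[CH:4][CH:8](N)O>>C=[C:1](/[CH:4]=[C:8](/N)O)[CH2:9][NH2:3]`? C9-C1 and N3-H8 have to be made, and C8-H8 has to be broken, in this one step. By its class are meant the steps of two public data sets, computed anew, that share its pattern of bonds formed, broken and changed in order between the same elements.

What do you have in front of you? One molecule, `[CH2:9]=[NH:3]`, is methanimine: the methylene carbon C9 is double-bonded to N3, and N3 bears one hydrogen. The other, `C=[C:1]=[CH:4][CH:8](N)O`, is an allene, a chain of three carbons joined by two double bonds. C1 is the middle carbon of that chain, with an unlabelled methylene end on one side and C4 on the other. C4 bears one hydrogen and a single bond to C8. And what sits at C8? Four things: C4, an amino group, a hydroxyl group and the hydrogen H8. That makes C8 a saturated carbon with nitrogen and oxygen on the same atom.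

Where does each new bond start? C9 of the imine joins C1, the middle carbon of the allene, and H8 passes from C8 to N3. C9-N3 drops to a single bond, C1-C4 drops to a single bond, and C8-C4 rises to a double bond. You can trace the reacting atoms round: C1, C4, C8, H8, N3, C9, and back to C1. At the saddle point these atoms form a ring of six atoms.

What is new in the product, `C=[C:1](/[CH:4]=[C:8](/N)O)[CH2:9][NH2:3]`? C1 now bears an aminomethyl group, with two hydrogens on N3, and keeps its double bond to the methylene end. C8 carries its amino and hydroxyl groups on a carbon double-bonded to C4, and the drawn product is an open chain.

On geometries from B3LYP-D3(BJ)/def2-SVP throughout: electronic energies in the gas phase, with barriers from the separated molecules. Between M06-2X/def2-TZVP and ωB97M-V/def2-TZVP this step's barrier moves by +1.3 kcal/mol: from 33.3 kcal/mol to 34.6 kcal/mol. Of its class 52 steps are computed alike: for them that move has a median of +1.4 kcal/mol, and eight of ten lie between +0.3 kcal/mol and +2.1 kcal/mol: this step lies inside that span. What to allow for on a next step of this class computed alike: 1.1 kcal/mol around the barrier at M06-2X/def2-TZVP with the class's median added, as in eight of ten or more of these steps. For this step the sum is 34.7 kcal/mol and the barrier at ωB97M-V/def2-TZVP 34.6 kcal/mol: 0.1 kcal/mol apart, within the allowance; with nothing added the two barriers lie 1.3 kcal/mol apart; this step is one of the 52 steps counted.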